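`O=C1C[C@H:1]([CH3:8])[NH:6]1`

Three atoms make up the ring in which the bonds change at the saddle point: C1, C8 and H1. In the reactant `O=C1C[C@H:1]([CH3:8])[NH:6]1` the ring carbon C1 carries the hydrogen H1 and the methyl carbon C8, and it is bonded to the nitrogen N6 of the four-membered lactam. The products are `O=C1C[C-:1]=[NH+:6]1` and methane, `[CH4:8]`. Reading the two sides against each other, C1-H1 breaks, C8-C1 breaks, and C8-H1 forms. The hydrogen passes from C1 to the departing methyl group, and C1 is left with a formal negative charge next to a positively charged N6.

What has to be known before any height can be quoted? From where it is counted, and in what kind of energy. Here barriers are counted from the minimum at the reactant end of the path; unless something else is named they are given in electronic energy, in the gas phase, at B3LYP-D3(BJ)/def2-SVP. That is also the level at which the geometries were optimised; every other level is a single point on them.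

How high is the climb at the geometry's own level? The calculation gives an 86.7 kcal/mol barrier in electronic energy above the minimum at the reactant end of the path at B3LYP-D3(BJ)/def2-SVP in the gas phase. And where does the path end? The calculation gives a reaction energy of 63.6 kcal/mol in electronic energy between the minima at the two ends of the path at B3LYP-D3(BJ)/def2-SVP in the gas phase.

What remains of these values when the same functional is taken without its correction term? The calculation then gives an 86.7 kcal/mol barrier in electronic energy above the minimum at the reactant end of the path at B3LYP/def2-SVP//B3LYP-D3(BJ)/def2-SVP in the gas phase. For the comparison, going from B3LYP-D3(BJ)/def2-SVP to B3LYP/def2-SVP//B3LYP-D3(BJ)/def2-SVP, in electronic energy in the gas phase, moves the barrier, counted from the minimum at the reactant end of the path, by 0.0 kcal/mol, which counts as about the same. The ends of the path are then separated by a reaction energy of 62.0 kcal/mol in electronic energy between the minima at the two ends of the path at B3LYP/def2-SVP//B3LYP-D3(BJ)/def2-SVP in the gas phase.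

What does another functional with another basis set give? The calculation yields a 91.5 kcal/mol barrier in electronic energy above the minimum at the reactant end of the path at M06-2X/def2-TZVP//B3LYP-D3(BJ)/def2-SVP in the gas phase, and for the ends of the path a reaction energy of 61.7 kcal/mol in electronic energy between the minima at the two ends of the path at M06-2X/def2-TZVP//B3LYP-D3(BJ)/def2-SVP in the gas phase. How does this barrier stand against the one at the geometry's own level? According to the calculation, going from B3LYP-D3(BJ)/def2-SVP to M06-2X/def2-TZVP//B3LYP-D3(BJ)/def2-SVP, in electronic energy in the gas phase, raises the barrier, counted from the minimum at the reactant end of the path, by 4.8 kcal/mol.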